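What would you think on seeing these two structures side by side? The forecaster thought of a carbene-like carbon adding across the cyano group of the other molecule. Let me name the players before we go on: partner A is `[CH-:7]=[NH2+:4]`, which bears N4, C7 and H4, and partner B is `C/C=N\[C:3]#[N:8]`, which bears C3 and N8. The whole change, with labels on the reacting atoms, is `[NH2+:4]=[CH-:7].C/C=N\[C:3]#[N:8]>>[H]/[N:4]=[CH:7]/[C:3](/N=C\C)=[N:8]\[H]`. As drawn, C7 carries a formal negative charge and N4 a formal positive one. The cyano carbon C3 hangs on the nitrogen of an imine group. C3-C7 forms, N8-H4 forms, and N4-H4 breaks.

Now follow the forecaster's reasoning. The forecaster pictured C7 as the attacking atom with a lone pair, and it reasoned that N4 offers H4 as an acidic hydrogen. It reasoned that the imine group should pull electron density away from C3. The new carbon-carbon contact was therefore expected to be well shortened at the transition state. What of the hydrogen? The forecaster argued that the cyano nitrogen would be a poor base while the cyano group stays linear. H4 should then move only once N8 starts to bend, and the forecaster expected it to sit closer to N4 than to N8. For the climb, the forecaster thought that a reactive carbon meeting an activated cyano group should cost little, yet it expected some price for bending the linear group and closing the cyclic array. A partly made carbon-carbon bond with a partly moved hydrogen should, the forecaster concluded, put the transition state in the middle of the path.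

You now turn to the optimised saddle point, one bond after the other. How close have the two carbons come? The calculation finds a C3-C7 distance of 2.06 Å at the transition state, against a C3-C7 distance of 1.50 Å at the product end of the path. On this carbon-carbon contact, the blind forecast of 2.05 Å for C3-C7 at the transition state is 0.01 Å shorter than the calculated value and counts as a hit. Where is the hydrogen? The saddle point shows an N8-H4 distance of 1.66 Å, and N4-H4 at the transition state, 1.10 Å, is shorter than N8-H4, 1.66 Å. The blind forecast of 1.40 Å for N8-H4 at the transition state is 0.26 Å shorter than the calculated value.

Lengths are one way to look at it; bond orders are another. A word on definitions is needed here: charges are IAO charges and bond orders are Wiberg bond orders in the IAO basis, at B3LYP-D3(BJ)/def2-SVP. In these terms C3-C7 has made 38% of its change in bond order at the transition state, while N8-H4 has made 14% of its change in bond order and N4-H4 has made 16% of its change in bond order. Averaged over them, the three forming and breaking bonds have made 23% of their change in bond order on average. As to where on the path the saddle point lies, the blind forecast that the transition state would be central does not hold: the transition state is early. Along the way along the path the bonds change in one stage, and partner A has given up 0.26 e of charge at the transition state.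

How high is the climb? You need a convention for that: unless something else is named, an energy here is an electronic energy at ωB97M-V/def2-TZVP on geometries from B3LYP-D3(BJ)/def2-SVP in the gas phase, and a barrier is counted from the complex of the two partners. The step ends with a reaction energy of -42.7 kcal/mol in electronic energy between the minima at the two ends of the path at ωB97M-V/def2-TZVP//B3LYP-D3(BJ)/def2-SVP in the gas phase. Getting there asks for an 11.3 kcal/mol barrier in electronic energy above the complex of the two partners at ωB97M-V/def2-TZVP//B3LYP-D3(BJ)/def2-SVP in the gas phase. For this energy, the blind forecast of 12.0 kcal/mol for the barrier in electronic energy above the complex of the two partners at ωB97M-V/def2-TZVP//B3LYP-D3(BJ)/def2-SVP in the gas phase lies 0.7 kcal/mol over the calculated value and counts as a hit.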